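`[CuH:3]<-1(<-[C]2N(c3c(C)cc(C)cc3C)CCN2c2c(C)cc(cc2C)C)<-[CH2:4]=[CH:1]1CO[C@@]1(COc2ccccc2O1)C1=NCCN1`

Both sides of the step carry the same substrate frame: a ring with two oxygens fused to benzene, an imidazoline ring on its quaternary carbon, and an ether link from that carbon to C1. The carbene on copper also stays in place. The step is drawn here: `[CuH:3]<-1(<-[C]2N(c3c(C)cc(C)cc3C)CCN2c2c(C)cc(cc2C)C)<-[CH2:4]=[CH:1]1CO[C@@]1(COc2ccccc2O1)C1=NCCN1>>[Cu:3](<-[C]1N(c2c(cc(C)cc2C)C)CCN1c1c(cc(C)cc1C)C)[CH2:4][CH2:1]CO[C@]1(Oc2c(OC1)cccc2)C1=NCCN1`. The change drawn is an insertion of an alkene into a copper-hydrogen bond that leaves copper on the end carbon. Reading the start of the drawing, in the starting complex Cu3 holds a dimesityl imidazolidinylidene carbene, and the same copper also carries H3 and the side-on alkene C1-C4. At the other end of the drawing, C4 is a methylene carbon on Cu3, and C1 is a carbon carrying the former H3 in a chain that leads to the ether oxygen. As drawn, C1-H3 forms while Cu3-H3 and Cu3-C1 break. A neural network potential named OrbMol v2 produced both energies and geometries; the potential was trained to reproduce ωB97M-V/def2-TZVPD, and a small network, taught at that level on copper hydride insertions that leave copper on the inner carbon and on like steps at other metals, but on none that leave copper on the end carbon, corrected both geometries and energies. Three questions stay open in the drawing. Which alkene carbon takes H3, and which one keeps copper? The drawing set the direction of addition, the calculation did not find it, and the direction that puts Cu3 on C1 is not covered here. Does the hydride go to the alkene before it goes to the carbon-nitrogen double bond of the imidazoline ring? Whether the hydride would take another group of the molecule first was not examined. Which spin state does the complex take? The complex was treated as a singlet at all three points. The shape comes next, starting with the copper bonds. At the outset Cu3-H3 is 1.57 Å, at the top 1.64 Å, and Cu3-C1 is 2.02 Å at the outset and 2.03 Å at the top. C1-H3 is 1.59 Å at the top. C1-C4 moves from 1.38 Å at the outset to 1.44 Å at the top. No bond lengths are given for the end, as too few were checked. Barriers are counted from the starting minimum, as gas-phase electronic energy. Between the two minima the path crosses a 15.5 kcal/mol barrier. The barrier is that of one initial conformer. The second minimum sits 24.4 kcal/mol below the first. That minimum carries a barrier that comes to 39.9 kcal/mol for the way back. Electronic energies hold no zero-point energy, while a hydrogen moves in this step.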